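In `CC(=O)[N-:1][N+:9](C)=[CH2:7]` an acetyl group sits on N1, and the carbonyl carbon of that group is the direct neighbour of a reacting nitrogen. N1 carries the formal negative charge and is bonded to N9, which carries the formal positive charge and a methyl group. N9 is joined by a double bond to C7, a methylene carbon with hydrogens as its only other neighbours. The reacting atoms of this partner form a chain of three, N1, N9 and C7, and the methyl group stands on the middle one. In `CCC[CH:2]=[CH2:5]` the double bond lies between C2, which carries a propyl chain, and C5, a methylene end. This second partner is neutral and holds carbon and hydrogen alone.

The reaction as drawn leads to `CCC[C@@H:2]1[CH2:7][N:9](C)[N:1](C(C)=O)[CH2:5]1`. Read against the two reactants, the product has C7 bonded to C2 and N1 bonded to C5: the methylene carbon of the first partner has joined the alkene carbon that bears the propyl chain, and the nitrogen that bears the acetyl group has joined the methylene end of the alkene. Two bonds form, C7-C2 and N1-C5. Two others change in order: C7-N9 drops to a single bond and C2-C5 drops to a single bond. Tracing the atoms of the product gives a five-membered ring, C2, C7, N9, N1, C5 and back to C2, with its two nitrogens adjacent. N1 keeps its acetyl group, N9 keeps its methyl group, and C2 keeps its propyl chain and is now a stereocentre of defined configuration as drawn. The two formal charges of the first partner are gone, and every bond of the ring is single.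

The saddle point treated in this discussion is the endo transition state. The drawn structures fix which atoms connect and say nothing of the energy of the step; the height of its barrier is a question for the calculation.

Each number in a solvent rests on single points at the gas-phase geometries, in electronic energy at B3LYP-D3(BJ)/def2-SVP, and is set against the gas phase; the barrier is counted from the complex of the two partners; up to 0.5 kcal/mol counts as about the same. The calculation finds a barrier of 8.1 kcal/mol in the gas phase. In the conductor-like model acetonitrile raises the barrier by 1.6 kcal/mol and toluene raises it by 0.9 kcal/mol. In SMD acetonitrile raises the barrier by 1.6 kcal/mol and toluene raises it by 0.6 kcal/mol. For each solvent the two continuum models, the conductor-like one and SMD, give barriers within 0.5 kcal/mol of each other. By charge is meant the IAO charge. The labelled atoms are N1, N9 and C7 of the first partner and C2 and C5 of the alkene; at them C7-C2 and N1-C5 form, C7-N9 drops to a single bond and C2-C5 drops to a single bond. The labelled atoms bear 0.20 e less charge, whatever its sign, at the transition state than at the reactant end of the path. Take the 7,221 steps computed alike whose labelled atoms bear over 0.10 e less charge, signs aside, at the transition state: in every 100 of them acetonitrile in the conductor-like model lowers the barrier in 31, leaves it about the same in 37 and raises it in 32; this step is among the 32 with the higher barrier; in SMD acetonitrile raises this step's barrier.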